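`FC(F)(F)[C:8]([CH:2]=[CH2:7])=[CH2:9].FC(F)[CH:5]=[O:4]`

What happens to this ring closure when the 2-chlorophenyl group on C5 is swapped for a difluoromethyl group?

Let us begin with the bonds. C9-C5 and C7-O4 have to form, and you can find both in the drawn reaction of the difluoromethyl member: `FC(F)(F)[C:8]([CH:2]=[CH2:7])=[CH2:9].FC(F)[CH:5]=[O:4]>>FC(F)[C@H:5]1[CH2:9][C:8](C(F)(F)F)=[CH:2][CH2:7][O:4]1`. No bond is marked as breaking outright, but several bonds change along the way. C5-O4 drops to a single bond. C9-C8 drops to a single bond. C2-C7 drops to a single bond. C8-C2 rises to a double bond. The product ring holds six atoms, and O4 and C5 are neighbours in it.

Now look at the partners. The diene `[CH2:7]=[CH:2][C:8](=[CH2:9])C(F)(F)F` is common to both members. Facing it is `[O:4]=[CH:5]c1ccccc1Cl` in the 2-chlorophenyl member and `[O:4]=[CH:5]C(F)F` in the difluoromethyl member. The varied group sits directly on C5, an atom that gains a bond. That leaves three questions. How high is each barrier? What does C9-C5, the new bond at that atom, look like at the transition state? And what about C7-O4, the new bond at the oxygen attached to C5?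

Start with the energies. For everything that comes next, the setting, unless another is named: electronic energy, ωB97M-V/def2-TZVP//B3LYP-D3(BJ)/def2-SVP, the gas phase, with a barrier measured from the separated molecules. Making the swap, going from the 2-chlorophenyl member to the difluoromethyl member lowers the barrier in electronic energy above the separated molecules at ωB97M-V/def2-TZVP//B3LYP-D3(BJ)/def2-SVP in the gas phase by 4.7 kcal/mol, from 24.5 kcal/mol to 19.8 kcal/mol.

Next come the transition states. Each member passes through an exo one, with six reacting atoms in its ring. Begin at the changed atom: C9-C5 at the transition state of the difluoromethyl member, 2.09 Å, is shorter than that bond at the transition state of the 2-chlorophenyl member, 2.14 Å. Now for bond order, where the bond orders are of Wiberg's kind, in the IAO basis, at B3LYP-D3(BJ)/def2-SVP. How far has this bond come? Here the share of its change in bond order that C9-C5 has made at the transition state of the 2-chlorophenyl member, 42%, and that at the transition state of the difluoromethyl member, 43%, are about the same.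

Turn then to the bond at the oxygen: C7-O4 at the transition state of the difluoromethyl member, 2.07 Å, is longer than that bond at the transition state of the 2-chlorophenyl member, 1.94 Å. As for its progress, the share of its change in bond order that C7-O4 has made at the transition state of the difluoromethyl member, 33%, is smaller than that at the transition state of the 2-chlorophenyl member, 43%.

Now read each member on its own terms. For the aryl case, C7-O4 and C9-C5 are about equally far along at the transition state of the 2-chlorophenyl member. Along the path as a whole, the transition state of the 2-chlorophenyl member is central, while the transition state of the difluoromethyl member is early.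

Where does each path end? In the calculation, the reaction energy in electronic energy between the separate, relaxed molecules of the two sides at ωB97M-V/def2-TZVP//B3LYP-D3(BJ)/def2-SVP in the gas phase for the 2-chlorophenyl member, -29.7 kcal/mol, is higher than that for the difluoromethyl member, -36.6 kcal/mol.

Let us also check the barriers at the geometry's own level: the barrier in electronic energy above the separated molecules at B3LYP-D3(BJ)/def2-SVP in the gas phase for the difluoromethyl member, 12.5 kcal/mol, is lower than that for the 2-chlorophenyl member, 18.4 kcal/mol.

Does the barrier go along with the C7-O4 distance at the transition state?

In this pair the lower barrier in electronic energy above the separated molecules at ωB97M-V/def2-TZVP//B3LYP-D3(BJ)/def2-SVP in the gas phase goes with the longer C7-O4 distance at the transition state.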